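The question: describe, bond by bond, the course of the step `C[C:7](=O)[O:4][N-:6][C:1](=[O:3])[C:8]1(c2cc(F)cc(F)c2)CC1>>C[C:7](=O)[O-:4].Fc1cc(F)cc([C:8]2([N:6]=[C:1]=[O:3])CC2)c1` and give its barrier.

The answer starts from the structures. The anion `C[C:7](=O)[O:4][N-:6][C:1](=[O:3])[C:8]1(c2cc(F)cc(F)c2)CC1` carries its negative charge on N6. N6 has two neighbours: O4 and the carbonyl carbon C1, which bears O3. O4 is bonded to the acetyl carbon C7, which bears a methyl group and a second oxygen. The other neighbour of C1 is C8. The molecule holds a three-membered carbon ring, and a benzene ring with two fluorine substituents sits on that ring. C8 is the atom of the carbon ring that bears this benzene ring and C1, so it has four carbon neighbours and no hydrogen.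

Comparing the two sides of the arrow, C8-N6 forms, C8-C1 breaks and N6-O4 breaks. The ring carbon C8 thus passes from C1 to N6. C7 and O4 leave as `CC(=O)[O-]`, and N6, C1 and O3 stay with C8 in `[O:3]=[C:1]=[N:6][C:8]1(c2cc(F)cc(F)c2)CC1`. C1-N6 rises to a double bond there. As drawn, from left to right, this step is a Lossen rearrangement of an O-acyl hydroxamate anion to an isocyanate and a carboxylate ion.

For the path, unless the sentence names something else, read every energy as electronic energy at B3LYP-D3(BJ)/ma-def2-SVP (with p functions on hydrogen) in a conductor-like polarizable continuum model of water and every barrier as measured from the minimum at the reactant end of the path; the geometries were optimised in that medium too. Bond orders are Wiberg bond orders in the IAO basis and charges are IAO charges. Three bonds are to be read along it: C8-N6, C8-C1 and N6-O4. 2% into the stretch of the path in which the bonds change, the electronic energy at B3LYP-D3(BJ)/ma-def2-SVP (with p functions on hydrogen) in a conductor-like polarizable continuum model of water stands at 8.5 kcal/mol above the minimum at the reactant end of the path; C8-N6 is 2.35 Å long (bond order 0.03), C8-C1 is 1.57 Å long (0.88), N6-O4 is 1.61 Å long (0.81).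

Where does the transition state lie on the path? The transition state comes at 40% of the stretch of the path in which the bonds change. How far have the three bonds changed at that point? The three forming and breaking bonds have made 47% of their change in bond order at the transition state, on average: by that measure (under 40% early, over 60% late) it is central; where it lies on the way, in per cent of the stretch, is another measure. Does N6-O4 stand further along there than C8-N6 and C8-C1? N6-O4 is further along than C8-N6 at the transition state, and at the transition state, N6-O4 is further along than C8-C1. The height of this transition state is a barrier of 25.8 kcal/mol above the minimum at the reactant end of the path, in electronic energy at B3LYP-D3(BJ)/ma-def2-SVP (with p functions on hydrogen) in a conductor-like polarizable continuum model of water. Beside it stands a barrier of 30.1 kcal/mol above the minimum at the reactant end of the path, in electronic energy at ωB97M-V/def2-TZVP//B3LYP-D3(BJ)/ma-def2-SVP (with p functions on hydrogen) in a conductor-like polarizable continuum model of water.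

Which bond moves first along the path? Along the path N6-O4 changes before C8-N6, and along the path N6-O4 changes before C8-C1. Along the path the bonds change in one stage. Where on the path does each bond reach its midpoint? N6-O4 is half changed at 29% of the stretch of the path in which the bonds change, C8-C1 is half changed at 46% of that stretch and C8-N6 is half changed at 53% of that stretch.

Now read C8-N6, the new bond, beside C8-C1 and N6-O4, the two bonds that break. 99% into the stretch of the path in which the bonds change, the electronic energy at B3LYP-D3(BJ)/ma-def2-SVP (with p functions on hydrogen) in a conductor-like polarizable continuum model of water stands at 14.9 kcal/mol below the minimum at the reactant end of the path; C8-N6 is 1.49 Å long (bond order 0.88), C8-C1 is 2.14 Å long (0.05), N6-O4 is 2.73 Å long (0.01). At 99% of that stretch the path is not yet at its end: the energy there lies 19.0 kcal/mol above the minimum at the product end of the path. The step has a -33.9 kcal/mol reaction energy between the minima at the two ends of the path, in electronic energy at B3LYP-D3(BJ)/ma-def2-SVP (with p functions on hydrogen) in a conductor-like polarizable continuum model of water.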